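Begin at the reactant end of the path, with the drawing alone and nothing taken on trust: `C[N:1]=[N+:5]=[N-:3].Fc1ccccc1C[C:6]#[CH:4]>>C[n:1]1[n:5][n:3][cH:4][c:6]1Cc1ccccc1F`. On the left stands the azide `C[N:1]=[N+:5]=[N-:3]`, a chain of three nitrogens. N1 carries the methyl group, N5 stands in the middle with a formal plus charge, and N3 ends the chain with a formal minus charge. Beside it stands the alkyne `[CH:4]#[C:6]Cc1ccccc1F`. C4 carries the hydrogen and C6 carries the methylene group, which leads to a benzene ring with a fluorine on the neighbouring ring carbon. C6 and C4 share a triple bond. The right side of the drawing holds a new ring of five atoms: N1, N5, N3, C4 and C6. Two bonds form to close it, N1-C6 and N3-C4. The drawing fixes which end goes where: N1 with its methyl group is bonded to C6 with its methylene group, so these two groups stand on neighbouring ring atoms, and C4 keeps its hydrogen. N5 gains no new bond and stays between N1 and N3.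

The step drawn here, read from left to right, is a 1,3-dipolar cycloaddition of an azide to an alkyne.

A drawing names the bonds; for heights and distances the calculation has to speak, and its numbers need their terms. Unless something else is named, an energy here is an electronic energy at B3LYP-D3(BJ)/def2-SVP in the gas phase, and a barrier is counted from the complex of the two partners. The bond orders are of Wiberg's kind, in the IAO basis and the charges are IAO charges.

Now to N1 and C6, and to N3 and C4: where do they stand near the reactant end, and at what energy? The point at 1% of the stretch of the path in which the bonds change has an electronic energy at B3LYP-D3(BJ)/def2-SVP in the gas phase of 12.2 kcal/mol above the complex of the two partners, with 2.49 Å for N1-C6 (bond order 0.07), 2.49 Å for N3-C4 (0.07).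

And where along this stretch does the transition state lie? The transition state is reached at 30% of the stretch of the path in which the bonds change. How far have the two forming bonds come at that place? At the transition state the two forming bonds stand, on average, at 22% of their change in bond order; under 40% counts as early and over 60% as late, so it is early; the per cent of the stretch measures something else, the place on the way. How high is it, and what does a second level say? In the calculation the climb comes out as a 19.5 kcal/mol barrier in electronic energy above the complex of the two partners at B3LYP-D3(BJ)/def2-SVP in the gas phase, and beside it stands a 24.1 kcal/mol barrier in electronic energy above the complex of the two partners at ωB97M-V/def2-TZVP//B3LYP-D3(BJ)/def2-SVP in the gas phase. The path runs in one stage.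

Back to N1 and C6, and to N3 and C4: where do they stand past the transition state, and at what energy? The point at 50% of the stretch of the path in which the bonds change has an electronic energy at B3LYP-D3(BJ)/def2-SVP in the gas phase of 12.1 kcal/mol above the complex of the two partners, with 2.04 Å for N1-C6 (bond order 0.51), 1.87 Å for N3-C4 (0.66).

Mark well: the point at 50% of that stretch is not the path's end: its energy stands 81.7 kcal/mol above the minimum at the product end of the path. For the whole path the calculation gives a -69.6 kcal/mol reaction energy in electronic energy between the minima at the two ends of the path at B3LYP-D3(BJ)/def2-SVP in the gas phase.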